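In `C[C@@H](C1CCC1)[CH:8]=[O+:4][BH-:9](C)C>>C[C@@H](C1CCC1)[CH2:8][O:4][B:9](C)C`, the boron atom B9 carries two methyl groups and the hydrogen H9, and its remaining neighbour is O4. O4 stands between B9 and C8, joined to C8 by a double bond and to B9 by a single bond; the drawing puts a formal positive charge on O4 and a formal negative charge on B9. C8 is the formyl carbon of an aldehyde: it bears one hydrogen of its own and is attached to a saturated carbon. That neighbouring carbon is a stereocentre carrying a methyl group, a hydrogen and a cyclobutyl group. The cyclobutyl ring has four carbon atoms. The reactant as a whole is the adduct of this aldehyde with dimethylborane, with O4 bound to B9. In the step, H9 passes from boron to carbon: B9-H9 breaks and H9-C8 forms. C8-O4 drops to a single bond. The product carries no formal charge: C8 is now a methylene group bearing the former H9, O4 has two single bonds, and B9 has three neighbours, its two methyl carbons and O4.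

We have computed 37 reactions of this reaction's class ourselves and counted them into a card (the numbers of one class's reactions, counted together); as drawn, each of them is a hydride shift from boron to carbon in the Lewis adduct of a borane and a carbonyl compound; all of them start from the adduct of an aldehyde whose formyl group stands on a saturated carbon, and borane or dimethylborane, and have their barrier counted from that adduct, not from the free reactants. At ωB97M-V/def2-TZVP//B3LYP-D3(BJ)/def2-SVP in the gas phase, all energies are electronic; a barrier counts from the minimum at the reactant end of the path. Eight of ten barriers of the card lie between 11.0 kcal/mol and 14.1 kcal/mol; the median is 13.3 kcal/mol. Estimating each member by the median of all the others gives a mean absolute error of 0.9 kcal/mol, and 86% of the members come out within two kcal/mol. The other members' median gives this reaction 13.3 kcal/mol. For this reaction the calculation gives a barrier of 10.2 kcal/mol. This barrier lies under the lower end of the span in which eight of ten of the card's barriers lie. At 3.1 kcal/mol too high, the estimate's miss is larger than the card's mean error of 0.9 kcal/mol. At the saddle point, for H9-C8 eight of ten of the card's reactions have 1.94 Å to 2.12 Å, the card estimates 2.08 Å, and the calculation gives 1.94 Å; for B9-H9 eight of ten of the card's reactions have 1.24 Å to 1.26 Å, the card estimates 1.24 Å, and the calculation gives 1.26 Å.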